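Both reactions share one partner, the nitrile `CCS(=O)(=O)C#N`, and both build the same kind of ring. Drawn for the hydrogen member, which starts from `C=[N+]=[N-]`, the step is `[CH2:3]=[N+:8]=[N-:5].CCS(=O)(=O)[C:9]#[N:1]>>CCS(=O)(=O)[C:9]1=[N:1][N:5]=[N:8][CH2:3]1`. Two bonds form in it, C3-C9 and N5-N1, and a five-membered ring closes through C3, N8, N5, N1 and C9. As drawn, C3-N8 drops to a single bond and C9-N1 drops to a double bond.

The one change is on the diazo side. The methoxycarbonyl member starts from `COC(=O)[CH:3]=[N+:8]=[N-:5]`, where an ester group replaces one hydrogen on C3. The group sits directly on an atom that takes on a new bond, while N5, at the other end of the diazo unit, stands two bonds away from C3.

Three questions come up. How high is the barrier with the ester group on C3, beside the one with hydrogen there? Does the bond at C3 move differently from the bond at N5? What happens to the charges on the atoms that join up?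

Unless something else is named, an energy here is an electronic energy at ωB97M-V/def2-TZVP on geometries from B3LYP-D3(BJ)/def2-SVP in the gas phase, and a barrier is counted from the separated molecules. In the calculation, from the hydrogen member to the methoxycarbonyl member the barrier in electronic energy above the separated molecules at ωB97M-V/def2-TZVP//B3LYP-D3(BJ)/def2-SVP in the gas phase goes up by 6.9 kcal/mol, from 5.1 kcal/mol to 12.0 kcal/mol.

Now the transition state of each member, bond by bond. The bond orders are of Wiberg's kind, in the IAO basis and the charges are IAO charges, at B3LYP-D3(BJ)/def2-SVP. The group stands on C3. The bond to ask about next is C3-C9, set beside N5-N1. Which of the two has come further in each member? At the transition state of the hydrogen member, N5-N1 is less advanced than C3-C9, and C3-C9 is further along than N5-N1 at the transition state of the methoxycarbonyl member.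

How far along is the pair as a whole? The mean share of their change in bond order that the two forming bonds have made at the transition state of the methoxycarbonyl member, 34%, is larger than that at the transition state of the hydrogen member, 28%, and the transition state is early in both members. And how evenly do the two bonds move? The synchronicity at the transition state of the hydrogen member, 0.57, is smaller than that at the transition state of the methoxycarbonyl member, 0.63.

Where does the step end? For the two ring products, the reaction energy in electronic energy between the separate, relaxed molecules of the two sides at ωB97M-V/def2-TZVP//B3LYP-D3(BJ)/def2-SVP in the gas phase for the methoxycarbonyl member, -13.5 kcal/mol, is higher than that for the hydrogen member, -24.8 kcal/mol.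

Now the charges, beginning with the nitrile, the partner common to both. The two members are about the same in the charge on C9 and the charge on N1, all at the transition state. Then the diazo side. At C3, the carbon that carries the change, the charge on C3 at the transition state of the methoxycarbonyl member, -0.17 e, is more positive than that at the transition state of the hydrogen member, -0.29 e. The other end of the diazo unit is N5, the atom that joins N1. The charge on N5 at the transition state of the methoxycarbonyl member, 0.04 e, is more positive than that at the transition state of the hydrogen member, 0.00 e.

Does the charge on N5 go along with the barrier here?

In this pair the lower barrier in electronic energy above the separated molecules at ωB97M-V/def2-TZVP//B3LYP-D3(BJ)/def2-SVP in the gas phase goes with the less positive charge on N5 at the transition state.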